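`CC(=O)O[C:6]1=[CH:9][CH2:7][CH2:5]1`

An acetoxy group sits on C6, joined through its ester oxygen, and C6 carries no hydrogen. Next to C6 stand C9, an alkene carbon with one hydrogen, and C5, a methylene carbon; the other methylene carbon, C7, links C9 to C5. The reaction as drawn is `CC(=O)O[C:6]1=[CH:9][CH2:7][CH2:5]1>>CC(=O)O[C:6]([CH:9]=[CH2:7])=[CH2:5]`. On the left, C5, C6, C7 and C9 make up a four-membered ring, a cyclobutene whose one carbon-carbon double bond joins C6 to C9. The acetyl part of the ester, with its carbonyl group and its methyl group, lies outside the ring and carries no label. The ring single bond opposite the double bond is C7-C5, and it touches neither alkene carbon. On the right no ring remains: the carbons run in an open chain from C5 through C6 and C9 to C7, and the chain is a diene with a methylene end at C5 and another at C7. The acetoxy group still stands on C6, which is now an inner carbon of the diene, and the oxygen stays bonded to C6 on both sides. The hydrogens stay where they are too: C5 and C7 hold two each on both sides, C9 holds one, C6 none. Reactant and product are therefore isomers, and the step is the opening of the ring. Reading the two sides against each other gives the bond changes. C7-C5 breaks, and that is the one bond lost. C7-C9 rises to a double bond, C6-C5 rises to a double bond, and C9-C6 drops to a single bond. One carbon-carbon double bond on the left thus stands against two on the right, and the ester group lies outside all of these changes. What remains is the barrier of this ring opening.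

Each number in a solvent rests on single points at the gas-phase geometries, in electronic energy at B3LYP-D3(BJ)/def2-SVP, and is set against the gas phase; the barrier is counted from the minimum at the reactant end of the path; up to 0.5 kcal/mol counts as about the same. In the calculation the ring opening has a barrier of 36.1 kcal/mol in the gas phase. Acetonitrile lowers the barrier by 0.2 kcal/mol in the conductor-like model and raises it by 0.9 kcal/mol in SMD: the first counts as about the same as in the gas phase. Toluene lowers the barrier by 0.1 kcal/mol in the conductor-like model and raises it by 1.1 kcal/mol in SMD: the first counts as about the same as in the gas phase. Acetonitrile and toluene leave the barrier about where the other does, 0.1 kcal/mol apart, both in the conductor-like model. By charge is meant the IAO charge. The labelled atoms are the ring carbons C5, C6, C7 and C9 as drawn in the reactant, and the bonds that change at them are C7-C5, which breaks, C7-C9 and C6-C5, which each rise to a double bond, and C9-C6, which drops to a single bond. The labelled atoms bear about as much charge, whatever its sign, at the transition state as at the reactant end of the path. Take 100 steps computed alike whose labelled atoms bear about as much charge, signs aside, at the transition state: acetonitrile in the conductor-like model lowers the barrier in 54 of them, leaves it about the same in 33 and raises it in 13; this step is among the 33 with about the same barrier; in SMD acetonitrile raises this step's barrier.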